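The forecaster saw the two ends of this step, the list of bonds that change, the level and the medium. It saw no number from the calculation: no barrier, no bond length, no charge.

The step as drawn is `CC(=O)O[C@@H:7]1[C:9](=O)[CH:3]=[C:5]1C>>CC(=O)O/[CH:7]=[C:5](\C)[CH:3]=[C:9]=O`. Start on the left. That molecule has a four-membered ring. Going round it, the carbons are C7, C9, C3 and C5. C7 carries the acetoxy group through its oxygen and also one hydrogen, C9 is a ketone carbon, C5 carries the methyl group, and C3 and C5 share the ring double bond. On the right the ring is gone. The same carbons now form an open chain, with C7 joined to C5, C5 joined to C3 and C3 joined to C9, and C9 still bears its oxygen. Reading the change off the drawing, C9-C7 breaks, C3-C5 drops to a single bond, C5-C7 rises to a double bond and C9-C3 rises to a double bond. The acetoxy group stays on C7 and the methyl group stays on C5.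

The step drawn here, read from left to right, is an electrocyclic ring opening of a cyclobutenone to a vinylketene.

The forecaster reasoned mainly from the acetoxy oxygen on C7. The forecaster argued that an oxygen with lone pairs on that carbon should turn outward as the ring opens. It reasoned that the drawn product showed this outward sense by placing the acetoxy group trans to C3 across the new double bond. The forecaster thought that this outward turn would ease the transition state by letting the oxygen's lone pair reach the orbital developing at the end of the chain. The methyl group on C5 should have only a small effect. The forecaster expected the barrier to sit somewhat below that of a cyclobutenone carrying neither group. The forecaster expected C9-C7 at the transition state to be stretched past a normal single bond and still to be unbroken. The forecaster judged the transition state neither clearly early nor late, but central.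

Now the calculation. The path runs in one stage. Start with the bond that breaks. The optimised structures have C9-C7 at 1.57 Å at the reactant end of the path and C9-C7 at 2.09 Å at the transition state. The forecast of 2.10 Å for C9-C7 is 0.01 Å longer than the calculated value and counts as a hit.

How far has each of the changing bonds come at the saddle point? Bond orders are Wiberg bond orders in the IAO basis and charges are IAO charges, at B3LYP-D3(BJ)/def2-SVP. The calculation shows a bond order of 0.41 for C9-C7 at the transition state and a bond order of 1.34 for C9-C3. Beside them stand a bond order of 1.29 for C5-C7 and a bond order of 1.39 for C3-C5. C9-C7 has covered 57% of the way to its product bond order. The blind forecast that the transition state would be central holds: the saddle point is central.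

Next, the two ends of the bond that breaks. The carbonyl end carries a charge of 0.36 e on C9 at the reactant end of the path, then a charge of 0.38 e on C9 at the transition state. The acetoxy end carries a charge of 0.02 e on C7 at the reactant end of the path, then a charge of -0.05 e on C7 at the transition state.

That leaves the energies. Unless something else is named, an energy here is a free energy (low modes after Grimme, 1 atm) at ωB97X-D/def2-SVP on geometries from B3LYP-D3(BJ)/def2-SVP in the gas phase, and a barrier is counted from the minimum at the reactant end of the path. For the whole step the calculation gives a reaction energy of 0.8 kcal/mol in free energy (low modes after Grimme, 1 atm) between the minima at the two ends of the path at ωB97X-D/def2-SVP//B3LYP-D3(BJ)/def2-SVP in the gas phase. The climb to the saddle point comes out as a barrier of 25.1 kcal/mol in free energy (low modes after Grimme, 1 atm) above the minimum at the reactant end of the path at ωB97X-D/def2-SVP//B3LYP-D3(BJ)/def2-SVP in the gas phase. The blind forecast of 26.0 kcal/mol for the barrier in free energy (low modes after Grimme, 1 atm) above the minimum at the reactant end of the path at ωB97X-D/def2-SVP//B3LYP-D3(BJ)/def2-SVP in the gas phase lies 0.9 kcal/mol over the calculated value and counts as a hit.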